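We start with what the forecaster could see: the drawing of the step, the bonds that change, and the level and medium that were asked for. What it could not see is any number from the calculation. Let us put the same drawing on the board: `COCC[S:7]C.C[C:6](=[O:1])[O:2][OH:4]>>COCC[S@:7](C)=[O:4].C[C:6]([OH:1])=[O:2]`. As drawn, from left to right, this step is an oxidation of a sulfide or thiophene at sulfur by a peracid. Partner A is `COCC[S:7]C`, which bears S7, and partner B is `C[C:6](=[O:1])[O:2][OH:4]`, which bears O1, O2, O4, C6 and H4.

Let us read the drawing slowly. S7 carries a methyl group and a chain that ends in a methoxy group. O4 is the outer oxygen of the peroxide unit and carries H4, O2 links O4 to C6, and O1 is double-bonded to C6. Four bonds are marked: S7-O4 forms, O4-O2 breaks, O4-H4 breaks and H4-O1 forms. On the product side C6 is double-bonded to O2, O1 is single-bonded to C6 and carries the former H4, and O4 is double-bonded to S7.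

What would somebody make of this with no computer at hand? The forecaster pictured S7 as a soft nucleophile attacking O4 along the weak oxygen-oxygen bond. The forecaster reasoned that a very strong sulfur-oxygen bond would replace that weak bond, and it reasoned that the step should be strongly exothermic. The forecaster judged that the attack should be facile, and it guessed a figure for the barrier above the complex of the two partners. The forecaster concluded that such a step should have an early transition state. At that point the proton should still be essentially bonded to O4, and the contact from H4 to O1 should still be long. The forecaster guessed a length for each of those two contacts.

Now to the calculation, beginning with the proton. For the bond to O4 that H4 has to give up, the optimised structures show O4-H4 at 0.99 Å at the reactant end of the path and O4-H4 at 1.00 Å at the transition state. The forecast of 1.00 Å for O4-H4 came out exactly right, which counts as a hit. For the bond that H4 makes to O1, the calculation has H4-O1 at 1.01 Å at the product end of the path and H4-O1 at 1.67 Å at the transition state. The forecast of 1.75 Å for H4-O1 came out 0.08 Å too long, which counts as a hit.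

What about the heavy atoms? The peroxide link shows O4-O2 at 1.43 Å at the reactant end of the path and O4-O2 at 1.84 Å at the transition state. The new sulfur contact shows S7-O4 at 2.15 Å and S7-O4 at 1.53 Å at the product end of the path. Which motions carry the system over the saddle point? The saddle point has a single imaginary frequency of 316i cm-1. S7-O4 makes up 50% of the stretching of the four forming and breaking bonds in the imaginary mode, and O4-O2 makes up 46% of the stretching of the four forming and breaking bonds in the imaginary mode. H4-O1 makes up 4% of the stretching of the four forming and breaking bonds in the imaginary mode, and O4-H4 makes up 0% of the stretching of the four forming and breaking bonds in the imaginary mode. The path runs in one stage.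

Now the electrons. By bond order is meant the Wiberg bond order in the IAO basis, by charge the IAO charge, at B3LYP-D3(BJ)/def2-SVP. With that we can ask how far each bond has come. Around C6 the saddle point has a bond order of 1.34 for O2-C6 at the transition state and a bond order of 1.57 for C6-O1. For the bonds that the drawing marks, S7-O4 stands at 39% of its change in bond order, and O4-O2 stands at 49% of its change in bond order. On the proton's side, H4-O1 stands at 14% of its change in bond order, and O4-H4 stands at 5% of its change in bond order. Along the path O4-O2 changes before O4-H4, and along the path H4-O1 and O4-H4 change together. On average the four forming and breaking bonds stand at 27% of their change in bond order at the transition state. The blind forecast that the transition state would be early holds: the transition state is early.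

Where does the charge go? Partner A has given up 0.45 e of charge at the transition state, and partner B has taken up 0.45 e of charge at the transition state. On the sulfur we find S7 with a charge of 0.10 e at the reactant end of the path and S7 with a charge of 0.42 e at the transition state. On the leaving end we find O2 with a charge of -0.16 e at the reactant end of the path and O2 with a charge of -0.35 e at the transition state.

Now the energies. Energies are given in free energy (low modes after Grimme, 1 M) at ωB97M-V/def2-TZVP//B3LYP-D3(BJ)/def2-SVP in the gas phase, unless something else is named, and a barrier is counted from the complex of the two partners. What does it cost to bring the partners into this geometry? The electronic distortion energy of partner A at B3LYP-D3(BJ)/def2-SVP in the gas phase, 1.7 kcal/mol, is smaller than that of partner B, 27.3 kcal/mol. The 1.7 kcal/mol of electronic energy to distort partner A, the 27.3 kcal/mol of electronic energy to distort partner B and the electronic interaction energy of -24.3 kcal/mol between them add up to the barrier of 4.7 kcal/mol in electronic energy above the separated molecules at B3LYP-D3(BJ)/def2-SVP in the gas phase. Across the whole step the calculation has a -49.9 kcal/mol reaction energy in free energy (low modes after Grimme, 1 M) between the minima at the two ends of the path at ωB97M-V/def2-TZVP//B3LYP-D3(BJ)/def2-SVP in the gas phase. That leaves the height of the pass, and here we arrive at a barrier in free energy (low modes after Grimme, 1 M) above the complex of the two partners at ωB97M-V/def2-TZVP//B3LYP-D3(BJ)/def2-SVP in the gas phase that comes to 21.2 kcal/mol. The blind forecast of 13.0 kcal/mol for the barrier in free energy (low modes after Grimme, 1 M) above the complex of the two partners at ωB97M-V/def2-TZVP//B3LYP-D3(BJ)/def2-SVP in the gas phase came out 8.2 kcal/mol too low.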